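In `COC(=O)[c:2]1c(=O)o[cH:7][cH:3][cH:9]1.NC(=O)[CH:5]=[CH2:8]>>COC(=O)[C@@:2]12C(=O)O[C@@H:7]([CH:3]=[CH:9]1)[CH2:8][C@H:5]2C(N)=O` you have two bonds to make, C2-C5 and C7-C8, and no link between two atoms to break. As drawn, from left to right, this step is a Diels-Alder reaction of a 2-pyrone with an alkene.

What is each molecule on the left? The first is a six-membered ring of five carbons and one oxygen, with a ring carbonyl group next to that oxygen. C2 stands beside the carbonyl carbon and bears the methyl ester group. C7 stands on the far side of the ring oxygen and bears one hydrogen. C9 and C3, each with one hydrogen, complete the ring between C2 and C7. The second molecule is acrylamide: C5 bears the primary amide group and one hydrogen, and C8 is its methylene end.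

Which ends meet? The ester-bearing C2 meets the amide-bearing C5, and C7, next to the ring oxygen, meets the methylene end C8.

What becomes of the double bonds? C5-C8 drops to a single bond. In the ring as drawn, C2-C9 drops to a single bond, C3-C7 drops to a single bond, and C9-C3 rises to a double bond.

And the right side? It holds one molecule, a bicyclic lactone. C2 and C7 are its bridgeheads, linked by the carbonyl and oxygen bridge, by the C9-C3 bridge and by the C5-C8 bridge. The drawing gives C2, C5 and C7 each a defined stereocentre.

Both reaction energies are taken between the separate, relaxed molecules of the two sides, the reactant side's energy being taken off the product side's; the geometries, the harmonic frequencies and the energies all come from one level, B3LYP-D3(BJ)/def2-SVP in the gas phase; throughout this class two molecules become one. This step's reaction energy is -30.0 kcal/mol in electronic energy and -25.1 kcal/mol with zero-point energy: a correction of +4.9 kcal/mol. The correction is a change in zero-point energy, the energy that every vibration keeps even at absolute zero: where two molecules join, part of their translation and rotation turns into new vibrations, which add to the product side's zero-point energy. Over all 22,029 computed steps in which two molecules become one, whatever their class, none larger than 28 non-hydrogen atoms, the median correction is +4.5 kcal/mol, four in five from +3.4 kcal/mol to +5.6 kcal/mol; a step of an unknown class can go by this: add 4.5 kcal/mol to its electronic reaction energy, give or take 1.1 kcal/mol. That margin comes from the classes counted, most of them cycloadditions, and holds less often outside them. Counting this class alone, 317 steps give a median correction of +4.5 kcal/mol, four in five between +4.1 kcal/mol and +4.9 kcal/mol; the step told here stands at the upper end of that range. To estimate the reaction energy with zero-point energy of a further step of this class, add 4.5 kcal/mol to its electronic reaction energy and allow 0.4 kcal/mol, that range's farthest reach from its median; what the margin covers is the correction's spread, not the error of a reaction energy. The coarser rule, worked on this step, gives -25.5 kcal/mol where the calculation has -25.1 kcal/mol: 0.4 kcal/mol apart, inside the coarser rule's margin of 1.1 kcal/mol. The class's rule, worked likewise: -30.0 kcal/mol plus 4.5 kcal/mol gives -25.5 kcal/mol, 0.4 kcal/mol from the computed -25.1 kcal/mol, inside the class's margin of 0.4 kcal/mol; here the two rules come equally near.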